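What can be read off the drawn structures before any energy is asked for? In `CC(=O)[C:3]#[N+:5][O-:2]` the carbon C3 carries an acetyl group and is joined through N5 to the oxide oxygen O2. In `C[C:9](C(F)(F)F)=[CH2:7]` the carbon C9 carries a methyl group and a trifluoromethyl group, while C7 is a bare methylene end. The product `CC(=O)[C:3]1=[N:5][O:2][CH2:7][C@:9]1(C)C(F)(F)F` shows what has to happen. C3-C9 forms and O2-C7 forms, and the reacting atoms make a ring of five atoms at the transition state.

How high would one place the climb from these drawings alone? The forecaster reasoned that the acetyl group makes the nitrile oxide more electrophilic and that the trifluoromethyl group makes the alkene less nucleophilic. It reasoned that such a mismatched pair should push the barrier upward. The forecaster expected a further penalty from bonding C3 to the fully substituted carbon C9. For the reaction energy, the forecaster argued that trading two pi bonds for two sigma bonds should release much energy, and that the ring should cost little of it.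

Before a number means anything, its convention has to be known: energies are given in electronic energy at ωB97M-V/def2-TZVP//B3LYP-D3(BJ)/def2-SVP in the gas phase, unless something else is named, and a barrier is counted from the separated molecules. For this saddle point the calculation finds a barrier in electronic energy above the separated molecules at ωB97M-V/def2-TZVP//B3LYP-D3(BJ)/def2-SVP in the gas phase that comes to 13.6 kcal/mol. On the barrier, the blind forecast of 15.0 kcal/mol for the barrier in electronic energy above the separated molecules at ωB97M-V/def2-TZVP//B3LYP-D3(BJ)/def2-SVP in the gas phase came out 1.4 kcal/mol too high, which counts as a hit. The blind forecast of -44.0 kcal/mol for the reaction energy in electronic energy between the separate, relaxed molecules of the two sides at ωB97M-V/def2-TZVP//B3LYP-D3(BJ)/def2-SVP in the gas phase came out 6.8 kcal/mol too high.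

Which kind of energy is meant? With vibrations in the ground state counted, going from electronic energy to electronic energy with zero-point energy at B3LYP-D3(BJ)/def2-SVP in the gas phase moves the barrier, counted from the separated molecules, by 0.8 kcal/mol, which counts as about the same. One step on, going from electronic energy to enthalpy at B3LYP-D3(BJ)/def2-SVP in the gas phase moves the barrier, counted from the separated molecules, by 0.3 kcal/mol, which counts as about the same. Then comes the free energy: going from electronic energy to free energy (harmonic, 1 atm) at B3LYP-D3(BJ)/def2-SVP in the gas phase raises the barrier, counted from the separated molecules, by 14.3 kcal/mol. How are the low modes handled? With the other treatment the same saddle point has a barrier in free energy (low modes after Grimme, 1 atm) above the separated molecules at ωB97M-V/def2-TZVP//B3LYP-D3(BJ)/def2-SVP in the gas phase that comes to 28.4 kcal/mol. The standard state of a free energy for dissolved species is a concentration of one mole per litre, in place of the pressure of one atmosphere used for a gas. In that state the computed value is a barrier in free energy (low modes after Grimme, 1 M) above the separated molecules at ωB97M-V/def2-TZVP//B3LYP-D3(BJ)/def2-SVP in the gas phase that comes to 26.5 kcal/mol.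

What does the choice of level do, with the geometries left as they are? Side by side, the barrier in electronic energy above the separated molecules in the gas phase, always with the saddle point and the minima on both sides as optimised at B3LYP-D3(BJ)/def2-SVP, comes to 8.4 kcal/mol at B3LYP-D3(BJ)/def2-SVP, 12.6 kcal/mol at B3LYP-D3(BJ)/def2-TZVP, 11.2 kcal/mol at M06-2X/6-31G(d), 16.5 kcal/mol at M06-2X/def2-TZVP and 13.6 kcal/mol at ωB97M-V/def2-TZVP. Against the geometry's own level, set against B3LYP-D3(BJ)/def2-SVP, B3LYP-D3(BJ)/def2-TZVP//B3LYP-D3(BJ)/def2-SVP raises the barrier, counted from the separated molecules, by 4.2 kcal/mol, both in electronic energy in the gas phase. With the other functional, set against B3LYP-D3(BJ)/def2-SVP, M06-2X/6-31G(d)//B3LYP-D3(BJ)/def2-SVP raises the barrier, counted from the separated molecules, by 2.8 kcal/mol, both in electronic energy in the gas phase, and set against B3LYP-D3(BJ)/def2-SVP, M06-2X/def2-TZVP//B3LYP-D3(BJ)/def2-SVP raises the barrier, counted from the separated molecules, by 8.1 kcal/mol, both in electronic energy in the gas phase.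

What of the medium? For acetonitrile, going from the gas phase to the SMD (solvation model based on density) continuum model of acetonitrile at B3LYP-D3(BJ)/def2-SVP, in electronic energy, raises the barrier, counted from the separated molecules, by 1.5 kcal/mol. For toluene, going from the gas phase to the SMD (solvation model based on density) continuum model of toluene at B3LYP-D3(BJ)/def2-SVP, in electronic energy, raises the barrier, counted from the separated molecules, by 1.6 kcal/mol.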